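`FC(F)[N+:3]([B-:7](F)(F)[CH2:4][CH:1]=[CH2:9])=[CH2:6]>>FC(F)[N:3]([B:7](F)F)[CH2:6][CH2:9][CH:1]=[CH2:4]`

`CC(C)[N+:3]([B-:7](F)(F)[CH2:4][CH:1]=[CH2:9])=[CH2:6]>>CC(C)[N:3]([B:7](F)F)[CH2:6][CH2:9][CH:1]=[CH2:4]`

As drawn, from left to right, either reaction is a transfer of the allyl group from boron to the imine carbon within the adduct of an allylborane with an imine, over a ring of six, giving an aminoborane.

The single change between the two structures is the group on N3: a difluoromethyl group in the difluoromethyl member, an isopropyl group in the isopropyl member. Everything else in the drawings is common to both. Each starting molecule is a neutral adduct with two formal charges, positive on N3 and negative on B7. N3 is the imine nitrogen, double-bonded to the methylene carbon C6 and single-bonded to B7. B7 carries two fluorines and the allyl group. In that group, C4 is the methylene carbon on boron, C1 is the middle carbon, and C9 is the terminal carbon, double-bonded to C1. In both members, C9-C6 forms and C4-B7 breaks. In the same step, C9-C1 drops to a single bond, C1-C4 rises to a double bond, and N3-C6 drops to a single bond. The changed group is attached to the ring atom N3, which is bonded to C6 and to B7, so it stands one atom away from each of these two carbon and boron centres. Each product is uncharged: N3 carries its group, B7 with two fluorines, and a four-carbon chain running through C6, C9 and C1 to C4, with a terminal double bond.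

Which barrier is the lower is said only for gaps over 1.0 kcal/mol; for either member a barrier is the height above the reactant at its lowest located minimum; every barrier below is an electronic energy in the gas phase; both levels use one set of geometries, optimised at B3LYP-D3(BJ)/def2-SVP. Each member's transition state is a boat; the chair paths are not compared here.

The difluoromethyl member comes to a barrier of 5.0 kcal/mol at B3LYP-D3(BJ)/def2-SVP, the isopropyl member to one of 12.5 kcal/mol: the two lie 7.5 kcal/mol apart, and the difluoromethyl member has the lower barrier.

For the difluoromethyl member the barrier at ωB97M-V/def2-TZVP is 8.8 kcal/mol, for the isopropyl member it is 16.8 kcal/mol, a gap of 8.0 kcal/mol with the difluoromethyl member as the lower.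

Going from B3LYP-D3(BJ)/def2-SVP to ωB97M-V/def2-TZVP, the barrier of the difluoromethyl member moves by +3.8 kcal/mol, that of the isopropyl member by +4.3 kcal/mol; the gap between the two, counted as the isopropyl member's barrier less the difluoromethyl member's, changes from +7.5 kcal/mol to +8.0 kcal/mol, by 0.5 kcal/mol.

Among 101 counted pairs that 97 reactions of the class form, barriers move by 4.1 kcal/mol in the median, gaps by 0.4 kcal/mol, each taken without its sign; in eight of ten pairs the gap moves by 0.7 kcal/mol at most; counted over the 71 pairs whose gap is called at B3LYP-D3(BJ)/def2-SVP: the same order at ωB97M-V/def2-TZVP in 70, the other order in none, too close to call in 1; the count takes in this pair too.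

When a further pair of the class is taken up, the gap at B3LYP-D3(BJ)/def2-SVP carries over to ωB97M-V/def2-TZVP as it is, within 0.7 kcal/mol in eight cases of ten; a barrier by itself moves by 4.1 kcal/mol in the median, at least twice as far as a gap (0.4 kcal/mol); none of these numbers says how accurate either level is.

For this pair the gap's move is 0.5 kcal/mol: within the 0.7 kcal/mol that covers eight cases of ten; the order of the two holds, with the difluoromethyl member the lower at B3LYP-D3(BJ)/def2-SVP as at ωB97M-V/def2-TZVP.

How often such an estimate holds was counted on some computed cases of the class; for further cases it may hold less often.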